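What is "the barrier" of the step `CN(C)C(=O)[CH:7]=[N+:1]=[N-:8].FC(F)C[C:9]#[CH:2]>>CN(C)C(=O)[C@@H:7]1[N:1]=[N:8][C:9](CC(F)F)=[CH:2]1`, and how many numbers can one saddle point carry under that name?

The bonds to be made are C7-C2 and N8-C9, and as drawn no bond breaks outright. C7-N1 drops to a single bond, and C2-C9 drops to a double bond. Reading the two partners, C7 carries the dimethylamide group and one hydrogen, N1 bears the formal positive charge and N8 the formal negative one. C2 is the terminal carbon with its hydrogen, and C9 bears the difluoroethyl chain. In the product the formal charges are gone, and C7, N1, N8, C9 and C2 make up a ring of five atoms, with C7 as its one saturated ring carbon. As drawn, from left to right, this step is a 1,3-dipolar cycloaddition of a diazo compound to an alkyne. In the optimised saddle point the reacting atoms form a ring of five atoms, and the amide carbonyl group is s-trans to the reacting C7-N1 double bond beside it.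

Three questions stay open. How high does this saddle point stand above the starting molecules? How far does that height move when the structures stay fixed and the energy is taken at other levels? What does a continuum of solvent do to it?

Throughout, barriers are counted from the separated molecules; unless something else is named they are given in electronic energy, in the gas phase, at ωB97M-V/def2-TZVP//B3LYP-D3(BJ)/def2-SVP. On that footing the step has a barrier in electronic energy above the separated molecules at ωB97M-V/def2-TZVP//B3LYP-D3(BJ)/def2-SVP in the gas phase that comes to 19.9 kcal/mol.

Now for the second question, where the structures stay untouched and the energy method alone varies: with the saddle point and the minima on both sides kept as optimised at B3LYP-D3(BJ)/def2-SVP, the barrier in electronic energy above the separated molecules in the gas phase comes to 15.2 kcal/mol at B3LYP-D3(BJ)/def2-SVP, 20.2 kcal/mol at B3LYP/6-31G(d), 13.0 kcal/mol at B3LYP-D3(BJ)/6-31G(d), 14.6 kcal/mol at PBE0-D3(BJ)/def2-SVP and 19.9 kcal/mol at ωB97M-V/def2-TZVP. Each alternative can also be held against the level of the geometry itself. For the first of them, in electronic energy in the gas phase, the change from B3LYP-D3(BJ)/def2-SVP to B3LYP/6-31G(d)//B3LYP-D3(BJ)/def2-SVP raises the barrier, counted from the separated molecules, by 5.0 kcal/mol. For the second, in electronic energy in the gas phase, the change from B3LYP-D3(BJ)/def2-SVP to B3LYP-D3(BJ)/6-31G(d)//B3LYP-D3(BJ)/def2-SVP lowers the barrier, counted from the separated molecules, by 2.2 kcal/mol. For the third, in electronic energy in the gas phase, the change from B3LYP-D3(BJ)/def2-SVP to PBE0-D3(BJ)/def2-SVP//B3LYP-D3(BJ)/def2-SVP moves the barrier, counted from the separated molecules, by 0.6 kcal/mol, which counts as about the same.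

The third question brings in two solvents, each in two continuum models, all at the level of the geometry. In the first case, going from the gas phase to a conductor-like polarizable continuum model of acetonitrile at B3LYP-D3(BJ)/def2-SVP, in electronic energy, raises the barrier, counted from the separated molecules, by 2.9 kcal/mol. With the second model of that solvent, going from the gas phase to the SMD (solvation model based on density) continuum model of acetonitrile at B3LYP-D3(BJ)/def2-SVP, in electronic energy, raises the barrier, counted from the separated molecules, by 2.1 kcal/mol. Turning to the other solvent, going from the gas phase to a conductor-like polarizable continuum model of toluene at B3LYP-D3(BJ)/def2-SVP, in electronic energy, raises the barrier, counted from the separated molecules, by 1.5 kcal/mol. With its second model, going from the gas phase to the SMD (solvation model based on density) continuum model of toluene at B3LYP-D3(BJ)/def2-SVP, in electronic energy, moves the barrier, counted from the separated molecules, by 0.8 kcal/mol, which counts as about the same.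

What remains is where the step leads, the five-membered ring `CN(C)C(=O)[C@H]1C=C(CC(F)F)N=N1`. The step shows a reaction energy of -44.8 kcal/mol in electronic energy between the minima at the two ends of the path at B3LYP-D3(BJ)/def2-SVP in the gas phase. It also shows a reaction energy of -48.8 kcal/mol in electronic energy between the minima at the two ends of the path at ωB97M-V/def2-TZVP//B3LYP-D3(BJ)/def2-SVP in the gas phase.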